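I start with `N[O:4][C:1](=O)C[O:7][N:2]=O` and read what sits around the reacting atoms. C1 is a carbonyl carbon. It carries O4, and O4 carries an amino group. On its other side C1 holds a methylene group, and that methylene is bonded to O7. O7 is bonded to N2, and N2 has a double bond to a terminal oxygen.

Now the products, `O=[C:1]1C[O:7]1` and `N[O:4][N:2]=O`. In the one, C1, the methylene carbon and O7 make a ring of three atoms, with the carbonyl oxygen still on C1. In the other, N2 sits on O4. I list the changes. C1-O7 forms. O4-N2 forms. C1-O4 breaks. O7-N2 breaks. Two bonds form and two break, all in the same step. The whole reaction is `N[O:4][C:1](=O)C[O:7][N:2]=O>>O=[C:1]1C[O:7]1.N[O:4][N:2]=O`.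

At the saddle point the reacting atoms C1, O4, N2 and O7 form a ring of four atoms. That is the step. Next I need energies, and I fix the convention: the level is B3LYP-D3(BJ)/def2-SVP in the gas phase and the energies are given in electronic energy, unless something else is named; a barrier is counted from the minimum at the reactant end of the path.

How high is the saddle point above the reactant minimum? For the geometry's own level the calculation finds a barrier in electronic energy above the minimum at the reactant end of the path at B3LYP-D3(BJ)/def2-SVP in the gas phase that comes to 59.2 kcal/mol. Where does the product pair end up? I find a reaction energy in electronic energy between the minima at the two ends of the path at B3LYP-D3(BJ)/def2-SVP in the gas phase that comes to 32.9 kcal/mol.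

What does the same saddle point cost at the other levels? I take the level without the dispersion term next. The single points yield a barrier in electronic energy above the minimum at the reactant end of the path at B3LYP/def2-SVP//B3LYP-D3(BJ)/def2-SVP in the gas phase that comes to 60.6 kcal/mol. The reaction energy there is a reaction energy in electronic energy between the minima at the two ends of the path at B3LYP/def2-SVP//B3LYP-D3(BJ)/def2-SVP in the gas phase that comes to 32.8 kcal/mol. As for the dispersion term itself, at B3LYP-D3(BJ)/def2-SVP, in electronic energy, the D3(BJ) dispersion term lowers the barrier, counted from the minimum at the reactant end of the path, by 1.4 kcal/mol.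

Then the third level. Here I get a barrier in electronic energy above the minimum at the reactant end of the path at M06-2X/def2-TZVP//B3LYP-D3(BJ)/def2-SVP in the gas phase that comes to 70.3 kcal/mol. Beside it stands a reaction energy in electronic energy between the minima at the two ends of the path at M06-2X/def2-TZVP//B3LYP-D3(BJ)/def2-SVP in the gas phase that comes to 33.8 kcal/mol. What is the shift for the barrier? Set against B3LYP-D3(BJ)/def2-SVP, M06-2X/def2-TZVP//B3LYP-D3(BJ)/def2-SVP raises the barrier, counted from the minimum at the reactant end of the path, by 11.1 kcal/mol, both in electronic energy in the gas phase.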